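Seeing `CO[C:7]([CH:2]=[CH2:5])=[CH2:4].FC(F)[CH:8]=[O:3]>>CO[C:7]1=[CH:2][CH2:5][C@H:8](C(F)F)[O:3][CH2:4]1`, the forecaster reasoned that the methoxy group would make the diene electron-rich. The step drawn here, read from left to right, is a hetero-Diels-Alder reaction of a diene with a heterodienophile. Partner A is `[CH2:5]=[CH:2][C:7](=[CH2:4])OC`, which bears C2, C4, C5 and C7, and partner B is `[O:3]=[CH:8]C(F)F`, which bears O3 and C8. The drawn structures fix what has to happen. Two bonds form, C5-C8 and C4-O3, and they close a ring of six atoms. C8-O3 drops to a single bond, as do C5-C2 and C7-C4, while C2-C7 rises to a double bond.

The forecaster reasoned that the difluoromethyl group would make the carbonyl strongly electron-poor, and that this pairing should keep the barrier down. The forecaster argued that a carbon-oxygen double bond would still be a reluctant partner. Those two thoughts led to its estimate of the barrier. The forecaster expected C5 to attack the electrophilic carbon C8, so C5-C8 would be advanced and C4-O3 would be much longer. The forecaster concluded that the transition state would be early because the matched pairing should lower the barrier and the reaction should release heat.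

Three questions stand open. How long are the new contacts at the saddle point, how far have the bonds come, and how high is the climb?

Take the carbon-carbon contact. The optimised structure has C5-C8 measuring 1.95 Å at the transition state. The forecast of 2.02 Å for C5-C8 is 0.07 Å longer than the calculated value and counts as a hit. Across the oxygen end, the calculation has C4-O3 measuring 2.14 Å. The forecast of 2.50 Å for C4-O3 is 0.36 Å longer than the calculated value. For scale, the optimised structures give C5-C8 measuring 1.53 Å at the product end of the path and C4-O3 measuring 1.42 Å.

Lengths alone leave the second question open, and bond orders are needed to answer it. Bond orders are Wiberg bond orders in the IAO basis and charges are IAO charges, at B3LYP-D3(BJ)/def2-SVP. The bond order of C5-C8 at the transition state, 0.51, is larger than that of C4-O3, 0.31. What of the bonds of the old frame? The saddle point carries C2-C7 with a bond order of 1.34 at the transition state and C5-C2 with a bond order of 1.39. Beside them stand C7-C4 with a bond order of 1.44 and C8-O3 with a bond order of 1.44. How much of the journey does this amount to for each new bond? C5-C8 has covered 51% of the way to its product bond order, and C4-O3 has covered 32% of the way to its product bond order. The two forming bonds have made 42% of their change in bond order on average, and the calculation assigns a synchronicity of 0.77 at the transition state. The blind forecast that the transition state would be early does not hold: this is a central transition state. C5-C8 is further along than C4-O3 at the transition state. Is there any pause on the way? The path runs in one stage.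

Does charge pass between the partners by this point? Partner A has given up 0.27 e of charge at the transition state. Which pair of frontier orbitals lies closer? The gap from the HOMO of partner A to the LUMO of partner B at B3LYP-D3(BJ)/def2-SVP, 4.1 eV, is smaller than the gap from the HOMO of partner B to the LUMO of partner A at B3LYP-D3(BJ)/def2-SVP, 7.1 eV.

That leaves the energy, and its terms must be fixed before any figure means anything. The setting, unless another is named: enthalpy, ωB97M-V/def2-TZVP//B3LYP-D3(BJ)/def2-SVP, the gas phase, with a barrier measured from the separated molecules. What does it cost to bring each molecule into shape? The electronic distortion energy of partner A at B3LYP-D3(BJ)/def2-SVP in the gas phase, 24.9 kcal/mol, is larger than that of partner B, 15.9 kcal/mol. What comes back once the distorted partners meet? Here the calculation has an electronic interaction energy of -23.4 kcal/mol between the two distorted partners at the transition state at B3LYP-D3(BJ)/def2-SVP in the gas phase. The 24.9 kcal/mol of electronic energy to distort partner A, the 15.9 kcal/mol of electronic energy to distort partner B and the electronic interaction energy of -23.4 kcal/mol between them add up to the barrier of 17.4 kcal/mol in electronic energy above the separated molecules at B3LYP-D3(BJ)/def2-SVP in the gas phase. The third question still wants its answer in enthalpy, and that answer is a 24.6 kcal/mol barrier above the separated molecules, in enthalpy at ωB97M-V/def2-TZVP//B3LYP-D3(BJ)/def2-SVP in the gas phase. The blind forecast of 20.0 kcal/mol for the barrier in enthalpy above the separated molecules at ωB97M-V/def2-TZVP//B3LYP-D3(BJ)/def2-SVP in the gas phase lies 4.6 kcal/mol under the calculated value.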